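I look at the drawing: `o1cccc1C(O[c:6]1[cH:4][c:2](/C=C/c2ccc(O)cc2)cc(c1)OC(=O)c1ccco1)=O.[CH3:5]>>Oc1ccc(cc1)/C=C/[C:2]1=CC(=C[C:6](OC(c2occc2)=O)[C@@H:4]1[CH3:5])OC(=O)c1ccco1`. The forecaster thought of a trade: the ring would give up its special stability for a strong carbon-carbon sigma bond. It reasoned that such a trade should give an early transition state.

The drawing shows an addition of a small carbon radical to a carbon of a six-membered aromatic ring.

Now I read the drawing for myself. C5 is the carbon of the methyl radical. C4 is a ring carbon with one hydrogen. It sits between C2 and C6. C2 carries an alkene arm that ends in a hydroxyphenyl ring. C6 carries an ester oxygen with a furan ring behind it. The carbon opposite C4 carries a second such ester. C4-C5 is the one bond that forms. In the product C4 carries the methyl group and its hydrogen, and C6-C4 and C4-C2 drop to single bonds. I commit to that reading.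

Back to the forecaster. The forecaster reasoned from plain benzene as its yardstick. It expected the substituents to bring the barrier below that yardstick. The forecaster argued that spin on C2 would spread into the alkene arm and on toward the hydroxyphenyl ring. It judged that this should be the main factor. It thought an early transition state would feel only part of that gain. The forecaster assumed the ester groups would add a minor stabilization. It reasoned that they would make the ring slightly electron-poor, which should suit the mildly nucleophilic methyl radical. The forecaster expected C4-C5 to be long at the transition state.

I turn to the calculation, where the scale is gas-phase electronic energy, from the separate molecules. Behind the structures and energies stands a neural network potential named OrbMol v2.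

I want the height of the climb. This step carries a barrier of 4.3 kcal/mol. The blind guess of 6.5 kcal/mol for the barrier lies 2.2 kcal/mol over the calculated value. The barrier comes from a single starting conformer.

The energy of the whole step is next. I write down a reaction energy of -25.2 kcal/mol between the separated, relaxed molecules of both sides.

Then the ring bonds. The substrate ring shows a C6-C4 distance of 1.38 Å at the start of the path and C4-C2 at 1.39 Å at the path's reactant end. Next I set down C6-C4 at 1.40 Å at the saddle point and C4-C2 at 1.42 Å in the transition structure. Then come C6-C4 at 1.50 Å at the product end of the path and C4-C2 at 1.51 Å in the path's last minimum.

One bond is open: the new one. For it I have C4-C5 measuring 1.55 Å in the path's last minimum, and beside that C4-C5 at 2.25 Å in the transition state. The forecast of 2.30 Å for C4-C5 is 0.05 Å longer than the calculated value. The potential was trained to match ωB97M-V with def2-TZVPD. To agree with DFT on similar steps, the energy of the separated reactants was raised by four tenths of a kcal/mol.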